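The ring to keep in view is the one that the six reacting atoms form at the saddle point, in this step: `N#C[C:5]1=[CH:2]C[CH:8]=[CH:7]1.N#C[C:1]#[C:6]C#N>>N#C[C:5]1=[CH:7][C@@H:8]2C[C@H:2]1[C:1](C#N)=[C:6]2C#N`. The step drawn here, read from left to right, is a Diels-Alder reaction with an alkyne as the dienophile.

Going round that ring: C2, C1, C6, C8, C7, C5, and back to C2. Four of those atoms come from the diene, `N#C[C:5]1=[CH:2]C[CH:8]=[CH:7]1`, and two from the alkyne, `N#C[C:1]#[C:6]C#N`.

Note to self on the diene: it is a cyclopentadiene carrying one cyano group. Its five-membered ring runs C5, C2, the unlabelled methylene, C8, C7 and back to C5. C2-C5 and C7-C8 are the two double bonds, and C5-C7 is the single bond between them. The cyano group stands on C5, an inner carbon of the diene, while C2, C7 and C8 each bear one hydrogen. The outer carbons, C2 and C8, are the two joined to the methylene, and they are the diene's reacting ends.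

The alkyne has C1 and C6 in its triple bond, and each of them carries a cyano group. It has no hydrogen at all.

Two bonds form: C2-C1 and C8-C6, each joining an end of the diene to a carbon of the alkyne. C2-C5 drops to a single bond, and so does C7-C8. C5-C7 rises to a double bond. C1-C6, a triple bond in the alkyne, is a double bond in the product. No bond breaks.

The product, `N#C[C:5]1=[CH:7][C@@H:8]2C[C@H:2]1[C:1](C#N)=[C:6]2C#N`, is bicyclic: the methylene bridges C2 and C8, each now a saturated carbon with one hydrogen, C5 and C7 keep their cyano group and hydrogen across one double bond, and C1 and C6 keep their cyano groups across the other.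

Both barriers count from the separated molecules, at B3LYP-D3(BJ)/def2-SVP in the gas phase, with geometries and harmonic frequencies of that level; in this class two molecules meet at the saddle point. The energy that vibrations keep at absolute zero, the zero-point energy, differs between starting point and saddle point: that difference is added. This reaction's barrier: 10.0 kcal/mol in electronic energy, 11.1 kcal/mol with zero-point energy; the correction is +1.1 kcal/mol. Four in five of 78 counted reactions of the class show a correction from +0.6 kcal/mol to +1.2 kcal/mol, median +1.0 kcal/mol. A margin of 0.4 kcal/mol around the electronic barrier plus 1.0 kcal/mol took in at least four in five of these reactions: keep it for a further reaction. Here: 10.0 kcal/mol plus 1.0 kcal/mol makes 11.0 kcal/mol, against 11.1 kcal/mol computed: 0.1 kcal/mol apart, inside the margin.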